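The question: how high is the barrier of the step `Fc1cccc([C:5]#[N+:4][O-:9])c1.COC[C:3]#[CH:6]>>COC[c:3]1[c:5](-c2cccc(F)c2)[n:4][o:9][cH:6]1`, how long are its two forming bonds at the transition state, and what does that transition state look like?

The forecaster could see the structures, the bonds that change, the level and the medium, and it could see no number of the calculation. The step drawn here, read from left to right, is a 1,3-dipolar cycloaddition of a nitrile oxide to an alkyne. Partner A is `[O-:9][N+:4]#[C:5]c1cccc(F)c1`, which bears N4, C5 and O9, and partner B is `[CH:6]#[C:3]COC`, which bears C3 and C6. Partner A is drawn with a triple bond between C5 and N4, a positive charge on N4 and a negative charge on O9. C5 carries the aryl ring, whose fluorine stands meta to C5. Partner B has a triple bond between C3 and C6. C3 carries the methoxymethyl group and C6 carries the terminal hydrogen. Two bonds form, C5-C3 and O9-C6. The product is a five-membered ring that holds C3, C5, N4, O9 and C6.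

From these structures the forecaster built its picture in three parts. The forecaster thought the more electronegative oxygen terminus should stand further from the unsubstituted terminal carbon. It expected C5-C3 to be the shorter forming bond at the transition state, and it expected O9-C6 to be the longer one. For the barrier, the forecaster reasoned that the aryl group should stabilise the dipole and so add to the climb. It thought the alkyne would be only weakly activated. The forecaster assumed that the complex of the two partners would be a shallow minimum, and it reasoned that counting from there would add to the barrier. The forecaster reasoned that the step should be strongly exothermic because an aromatic ring would form, and it concluded that the transition state should be early.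

Now the calculation, beginning with the forming bonds. The optimised saddle point has C5-C3 at 2.26 Å at the transition state. The forecast of 2.20 Å for C5-C3 turned out 0.06 Å too short, which counts as a hit. The same structure also has O9-C6 at 2.25 Å. The forecast of 2.55 Å for O9-C6 turned out 0.30 Å too long. The finished ring has C5-C3 at 1.44 Å at the product end of the path and O9-C6 at 1.34 Å.

Lengths alone leave open how much bonding exists at the saddle point, and for that a scale is needed: charges are IAO charges and bond orders are Wiberg bond orders in the IAO basis, at B3LYP-D3(BJ)/def2-SVP. The new contacts stand at C5-C3 with a bond order of 0.26 at the transition state and O9-C6 with a bond order of 0.23. Inside the partners the same point has N4-O9 with a bond order of 1.41, C5-N4 with a bond order of 2.09 and C3-C6 with a bond order of 2.59. C5-C3 has covered 21% of the way to its product bond order. In the same way, O9-C6 has covered 19% of the way to its product bond order. The two forming bonds have made 20% of their change in bond order on average, and C5-C3 and O9-C6 are about equally far along at the transition state. On the look of the saddle point, the blind forecast that the transition state would be early holds: this is an early transition state.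

What of the electrons? The frontier orbitals of the separated molecules come first. Partner A has the HOMO of partner A at -6.7 eV at B3LYP-D3(BJ)/def2-SVP and the LUMO of partner A at -1.8 eV at B3LYP-D3(BJ)/def2-SVP. Partner B has the HOMO of partner B at -7.4 eV at B3LYP-D3(BJ)/def2-SVP and the LUMO of partner B at 0.6 eV at B3LYP-D3(BJ)/def2-SVP. The gap from the HOMO of partner A to the LUMO of partner B at B3LYP-D3(BJ)/def2-SVP, 7.3 eV, is larger than the gap from the HOMO of partner B to the LUMO of partner A at B3LYP-D3(BJ)/def2-SVP, 5.6 eV. At the alkyne carbons, C3 runs from a charge of -0.06 e on C3 at the reactant end of the path to a charge of -0.10 e on C3 at the transition state. Its neighbour C6 runs from a charge of -0.22 e on C6 at the reactant end of the path to a charge of -0.17 e on C6 at the transition state. Between the molecules, the saddle point shows a net charge of 0.00 e on partner A at the transition state and a net charge of 0.00 e on partner B at the transition state.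

The energies close the answer. The level is ωB97M-V/def2-TZVP//B3LYP-D3(BJ)/def2-SVP in the gas phase, the energies are given in electronic energy and a barrier is counted from the complex of the two partners, unless something else is named. The path runs in one stage. Between its ends lies a reaction energy of -79.1 kcal/mol between the minima at the two ends of the path, in electronic energy at ωB97M-V/def2-TZVP//B3LYP-D3(BJ)/def2-SVP in the gas phase. For a continuum medium, the barrier, counted from the separated molecules, rises by 2.3 kcal/mol on the way from the gas phase into the SMD (solvation model based on density) continuum model of acetonitrile, at B3LYP-D3(BJ)/def2-SVP, in electronic energy. For the second solvent, the barrier, counted from the separated molecules, rises by 2.0 kcal/mol on the way from the gas phase into the SMD (solvation model based on density) continuum model of toluene, at B3LYP-D3(BJ)/def2-SVP, in electronic energy. The barrier itself remains to be given: on the geometries optimised at B3LYP-D3(BJ)/def2-SVP, the saddle point's and those of the minima on both sides, the barrier in electronic energy above the complex of the two partners in the gas phase comes to 18.7 kcal/mol at B3LYP-D3(BJ)/def2-SVP, 22.9 kcal/mol at M06-2X/6-311+G(d,p), 18.2 kcal/mol at PBE0-D3(BJ)/def2-SVP, 22.8 kcal/mol at ωB97X-D/def2-TZVP and 20.8 kcal/mol at ωB97M-V/def2-TZVP. The blind forecast of 15.0 kcal/mol for the barrier in electronic energy above the complex of the two partners at ωB97M-V/def2-TZVP//B3LYP-D3(BJ)/def2-SVP in the gas phase turned out 5.8 kcal/mol too low.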